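`COC[CH2:4][C:5][O:6]C`

The bonds to deal with are H4-C5, which has to form, and H4-C4, which has to break, in this reaction: `COC[CH2:4][C:5][O:6]C>>COC/[CH:4]=[CH:5]\[O:6]C`. The step drawn here, read from left to right, is a 1,2-shift of hydrogen in a singlet carbene.

What do you have on the left? Start at C5 and count what it is joined to. You find C4 and O6 and nothing else: two bonds and no hydrogen, and that is your carbene carbon. O6 carries a methyl group, which gives you a methoxy group directly on C5. What sits on C4? You find H4, a second hydrogen and a methoxymethyl group, so C4 is a methylene carbon between the carbene carbon and a further methylene carbon. Read along the whole molecule and you get a chain of three carbons with a methoxy group at each end. There is no ring anywhere in the drawing. The methoxy group at the far end of the chain carries no labels, and none of its bonds appears among those that change.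

Now take H4. Where does it go? It leaves C4 and arrives on the neighbouring atom, C5. Between those two atoms, C4-C5 rises to a double bond. What about O6-C5? You see a single line on both sides of the arrow, and O6 keeps its methyl group.

What is new on the right? There is the double bond between C4 and C5. C5 now bears the former H4 and the methoxy group, C4 bears one hydrogen and the methoxymethyl group, and those two groups are drawn on the same side of the double bond.

The geometries come from B3LYP-D3(BJ)/def2-SVP; the barriers, electronic energies in the gas phase, count from the reactant at its lowest located minimum. This step's barrier is 21.6 kcal/mol at B3LYP-D3(BJ)/def2-SVP and 22.5 kcal/mol at ωB97M-V/def2-TZVP: it moves by +0.9 kcal/mol. Among the 117 steps of its class computed alike the median move is +0.8 kcal/mol; between -0.7 kcal/mol and +2.2 kcal/mol lie eight of ten: this step lies inside that span. A next step of this class computed alike: its barrier at B3LYP-D3(BJ)/def2-SVP plus the class's median, give or take 1.5 kcal/mol, is what to expect at ωB97M-V/def2-TZVP: it held in eight of ten or more of these steps. For this step too the sum came within the allowance: 22.4 kcal/mol, 0.1 kcal/mol from its barrier at ωB97M-V/def2-TZVP; with nothing added the two barriers lie 0.9 kcal/mol apart; this step is one of the 117 steps counted.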